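`O=[S@:7]1[CH2:3][CH:4]=[CH:9][C@@H:5](c2ccc(Br)cc2)[O:1]1`

The six-membered ring of the reactant holds S7, which carries an exocyclic oxygen and is bonded to the methylene carbon C3 and to the ring oxygen O1. O1 is also bonded to C5, which bears a bromophenyl group and a hydrogen. The ring double bond joins C4 and C9, and these two atoms link C3 to C5.

The step is drawn as `O=[S@:7]1[CH2:3][CH:4]=[CH:9][C@@H:5](c2ccc(Br)cc2)[O:1]1>>O=[S:7]=[O:1].Brc1ccc(/[CH:5]=[CH:9]\[CH:4]=[CH2:3])cc1`. The step drawn here, read from left to right, is a retro-hetero-Diels-Alder loss of sulfur dioxide from a sultine to a diene.

What changes along the way? C3-S7 breaks and C5-O1 breaks. C3-C4 rises to a double bond, C9-C5 rises to a double bond, O1-S7 rises to a double bond, and C4-C9 drops to a single bond.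

How high should the barrier be? The forecaster reasoned that C3-S7 would be the weak bond of the pair. It reasoned that the aryl ring should stabilise any partial positive charge at C5. The forecaster expected both features to hold the barrier down.

And what should the whole step cost? The forecaster reasoned that two sigma bonds would be exchanged for one carbon-carbon pi bond and one sulfur-oxygen pi bond. It thought that the conjugated aryl diene would be a gain, and that the cis aryl group would offset part of it. The forecaster expected the step to be uphill in electronic energy.

How high is the saddle point, then? As a convention for all that comes, the level is ωB97M-V/def2-TZVP//B3LYP-D3(BJ)/def2-SVP in the gas phase and the energies are given in electronic energy, unless something else is named; a barrier is counted from the reactant at its lowest located minimum. The path computed for this step runs through the exo saddle point. The calculation places the saddle point at a barrier of 27.4 kcal/mol in electronic energy above the reactant at its lowest located minimum at ωB97M-V/def2-TZVP//B3LYP-D3(BJ)/def2-SVP in the gas phase. The blind forecast of 24.0 kcal/mol for the barrier in electronic energy above the reactant at its lowest located minimum at ωB97M-V/def2-TZVP//B3LYP-D3(BJ)/def2-SVP in the gas phase came out 3.4 kcal/mol too low.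

What does the kind of energy do to this number? Zero-point energy brings a barrier of 25.6 kcal/mol in electronic energy with zero-point energy above the reactant at its lowest located minimum at ωB97M-V/def2-TZVP//B3LYP-D3(BJ)/def2-SVP in the gas phase. Enthalpy then shows a barrier of 25.8 kcal/mol in enthalpy above the reactant at its lowest located minimum at ωB97M-V/def2-TZVP//B3LYP-D3(BJ)/def2-SVP in the gas phase. The harmonic treatment of free energy shows a barrier of 25.8 kcal/mol in free energy (harmonic, 1 atm) above the reactant at its lowest located minimum at ωB97M-V/def2-TZVP//B3LYP-D3(BJ)/def2-SVP in the gas phase. A change of standard state gives a barrier of 25.8 kcal/mol in free energy (harmonic, 1 M) above the reactant at its lowest located minimum at ωB97M-V/def2-TZVP//B3LYP-D3(BJ)/def2-SVP in the gas phase.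

What of the soft vibrations? The treatment of low modes after Grimme gives each vibration an entropy between that of a harmonic oscillator and that of a free rotor, the softer the vibration the closer to the rotor, while zero-point energy and enthalpy stay harmonic. This treatment yields a barrier of 25.6 kcal/mol in free energy (low modes after Grimme, 1 atm) above the reactant at its lowest located minimum at ωB97M-V/def2-TZVP//B3LYP-D3(BJ)/def2-SVP in the gas phase. At the other standard state it yields a barrier of 25.6 kcal/mol in free energy (low modes after Grimme, 1 M) above the reactant at its lowest located minimum at ωB97M-V/def2-TZVP//B3LYP-D3(BJ)/def2-SVP in the gas phase.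

What do other levels of theory make of the same structures? On the geometries optimised at B3LYP-D3(BJ)/def2-SVP, the saddle point's and those of the minima on both sides, the barrier in electronic energy above the reactant at its lowest located minimum in the gas phase comes to 20.9 kcal/mol at B3LYP-D3(BJ)/def2-SVP, 21.9 kcal/mol at B3LYP/6-31G(d), 27.3 kcal/mol at M06-2X/def2-TZVP, 23.1 kcal/mol at PBE0-D3(BJ)/def2-TZVP and 27.4 kcal/mol at ωB97M-V/def2-TZVP. Written as a shift, in electronic energy in the gas phase, the change from B3LYP-D3(BJ)/def2-SVP to M06-2X/def2-TZVP//B3LYP-D3(BJ)/def2-SVP raises the barrier, counted from the reactant at its lowest located minimum, by 6.4 kcal/mol. In the same way, in electronic energy in the gas phase, the change from B3LYP-D3(BJ)/def2-SVP to PBE0-D3(BJ)/def2-TZVP//B3LYP-D3(BJ)/def2-SVP raises the barrier, counted from the reactant at its lowest located minimum, by 2.3 kcal/mol.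

Does a surrounding medium move the saddle point? For the first medium, going from the gas phase to a conductor-like polarizable continuum model of toluene at B3LYP-D3(BJ)/def2-SVP, in electronic energy, moves the barrier, counted from the reactant at its lowest located minimum, by 0.1 kcal/mol, which counts as about the same, and going from the gas phase to the SMD (solvation model based on density) continuum model of toluene at B3LYP-D3(BJ)/def2-SVP, in electronic energy, moves the barrier, counted from the reactant at its lowest located minimum, by 0.3 kcal/mol, which counts as about the same. For the second, going from the gas phase to a conductor-like polarizable continuum model of acetonitrile at B3LYP-D3(BJ)/def2-SVP, in electronic energy, moves the barrier, counted from the reactant at its lowest located minimum, by 0.1 kcal/mol, which counts as about the same, and going from the gas phase to the SMD (solvation model based on density) continuum model of acetonitrile at B3LYP-D3(BJ)/def2-SVP, in electronic energy, moves the barrier, counted from the reactant at its lowest located minimum, by 0.4 kcal/mol, which counts as about the same.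

Where does the step lead? The path closes with a reaction energy in electronic energy between the minima at the two ends of the path at B3LYP-D3(BJ)/def2-SVP in the gas phase that comes to 5.6 kcal/mol. The same ends show a reaction energy in electronic energy between the minima at the two ends of the path at ωB97M-V/def2-TZVP//B3LYP-D3(BJ)/def2-SVP in the gas phase that comes to 3.8 kcal/mol. The free molecules have a reaction energy in electronic energy between the separate, relaxed molecules of the two sides at ωB97M-V/def2-TZVP//B3LYP-D3(BJ)/def2-SVP in the gas phase that comes to 7.8 kcal/mol. The blind forecast of 8.0 kcal/mol for the reaction energy in electronic energy between the separate, relaxed molecules of the two sides at ωB97M-V/def2-TZVP//B3LYP-D3(BJ)/def2-SVP in the gas phase came out 0.2 kcal/mol too high, which counts as a hit.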